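The 3-cyanophenyl member: `C[N+:3]([B-:6](F)(F)[CH2:8][C:9](c1cccc(C#N)c1)=[CH2:5])=[CH2:1]>>C[N:3]([B:6](F)F)[CH2:1][CH2:5][C:9](c1cccc(C#N)c1)=[CH2:8]`

The 4-fluorophenyl member: `C[N+:3]([B-:6](F)(F)[CH2:8][C:9](c1ccc(F)cc1)=[CH2:5])=[CH2:1]>>C[N:3]([B:6](F)F)[CH2:1][CH2:5][C:9](c1ccc(F)cc1)=[CH2:8]`

Each of the two reactions drawn here, read from left to right, is a transfer of the allyl group from boron to the imine carbon within the adduct of an allylborane with an imine, over a ring of six, giving an aminoborane.

The single change between the two structures is the aryl group on C9. The 3-cyanophenyl member has a phenyl ring with a cyano group meta to C9, and the 4-fluorophenyl member has a phenyl ring with a fluorine atom para to C9. The rest of the drawing is identical, and the atom labels are shared by both members.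

Each reactant is one molecule. N3 carries a methyl group, a double bond to the methylene carbon C1 and a bond to B6, and it bears the formal positive charge. B6 carries two fluorines and the methylene carbon C8, and it bears the formal negative charge. C8 is bonded to C9, and C9 has a double bond to the terminal methylene carbon C5.

C5-C1 forms and C8-B6 breaks. In the same step, N3-C1 drops to a single bond, C5-C9 drops to a single bond and C9-C8 rises to a double bond. C9 is an end of neither the forming bond nor the breaking one: it stands next to C5 and next to C8, and the aryl group is attached directly to it. The cyano group and the fluorine atom stand further off, out on that ring.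

Each product is an open-chain aminoborane with no formal charges. N3 carries its methyl group, C1 and B6, and B6 has its two fluorines. The chain runs from N3 through C1 and C5 to C9, which carries the aryl group and the terminal methylene carbon C8.

Each structure is the one optimised at B3LYP-D3(BJ)/def2-SVP, whatever the level of its energy; no lower barrier is named where the two lie within 1.0 kcal/mol; all barriers here are electronic energies in the gas phase; a barrier means, for both members, the height above the reactant at its lowest located minimum. The members are compared by their boat transition states, and the chair ones are left out.

For the 3-cyanophenyl member the barrier at B3LYP-D3(BJ)/def2-SVP is 13.6 kcal/mol, for the 4-fluorophenyl member it is 11.3 kcal/mol; between the two lies a gap of 2.3 kcal/mol, the 4-fluorophenyl member being the lower.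

The 3-cyanophenyl member comes to a barrier of 14.6 kcal/mol at B3LYP-D3(BJ)/def2-TZVP, the 4-fluorophenyl member to one of 12.8 kcal/mol; the 4-fluorophenyl member's is the lower by 1.8 kcal/mol.

From B3LYP-D3(BJ)/def2-SVP to B3LYP-D3(BJ)/def2-TZVP the 3-cyanophenyl member's barrier moves by +1.0 kcal/mol and the 4-fluorophenyl member's by +1.5 kcal/mol; the 4-fluorophenyl member's barrier less the 3-cyanophenyl member's makes a gap of -2.3 kcal/mol before the change and of -1.8 kcal/mol after, a move of 0.5 kcal/mol.

For the 101 pairs counted in this class, which 97 reactions make up, by size, the median move is 1.5 kcal/mol for a barrier and 0.3 kcal/mol for a gap, and eight gaps of ten move by 0.5 kcal/mol or less; among the 71 pairs with a called gap at B3LYP-D3(BJ)/def2-SVP the order is the same at B3LYP-D3(BJ)/def2-TZVP for 66, the other way round for none and too close to call for 5; this pair is one of those counted.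

Where a further pair of the class comes in, the estimate of the gap at B3LYP-D3(BJ)/def2-TZVP is the gap at B3LYP-D3(BJ)/def2-SVP, to within 0.5 kcal/mol in eight cases of ten; a single barrier is another matter: its median move, 1.5 kcal/mol, is at least twice the gap's, 0.3 kcal/mol; what is counted is what the change of level does to a pair's gap, not the error of either level.

This pair's gap moves by 0.5 kcal/mol, within the allowance of 0.5 kcal/mol; the order of the two holds, with the 4-fluorophenyl member the lower at B3LYP-D3(BJ)/def2-SVP as at B3LYP-D3(BJ)/def2-TZVP.

How often such an estimate holds was counted on some computed cases of the class; for further cases it may hold less often.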